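Look at what sits on the reacting atoms in the reaction as drawn: `FC(F)(F)/[C:6](=[CH:7]/[C:3](c1ccc(Br)cc1)=[O:8])[O:2][SiH3:1]>>FC(F)(F)[C:6](/[CH:7]=[C:3](/c1ccc(Br)cc1)[O:8][SiH3:1])=[O:2]`. On the left, C6 carries a trifluoromethyl group and the oxygen O2, and O2 carries the silyl group, whose silicon is Si1 and which has three hydrogens on it. C6 is double-bonded to C7. C7 carries one hydrogen and no other substituent, and it is joined to C3. C3 carries a para-bromophenyl group and is double-bonded to the carbonyl oxygen O8. Reading along the chain, the atoms run O2, C6, C7, C3, O8. The trifluoromethyl group stands on the carbon next to the silylated oxygen, and the para-bromophenyl group stands on the carbon of the carbonyl group. Those two groups and the one hydrogen on C7 are all that the chain carries.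

As drawn, from left to right, this step is a 1,5-shift of a silyl group between the two oxygens of a silyl enol ether of a 1,3-dicarbonyl compound.

I read the step as one silyl group changing oxygens, with the chain between them changing its bonds to suit. O8-Si1 forms and O2-Si1 breaks. Along the chain, C6-O2 rises to a double bond and O8-C3 drops to a single bond. C3-C7 rises to a double bond and C7-C6 drops to a single bond. No carbon-carbon bond forms or breaks, and the carbon skeleton stays as it is. The trifluoromethyl group stays on C6, the para-bromophenyl group stays on C3, and the hydrogen stays on C7. Silicon keeps its three hydrogens.

On the right, then, the roles of the two ends have swapped. C6 is now the carbonyl carbon, with O2 as its oxygen and the trifluoromethyl group beside it. C3 is now the enol ether carbon, with the para-bromophenyl group on it and the silyl group on O8. Reactant and product are isomers.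

How far a bond has come means the share that it has made of its change in Wiberg bond order between the path's two ends; energies are electronic, at B3LYP-D3(BJ)/def2-SVP, in the gas phase, counted from the minimum at the reactant end of the path. The barrier comes to 6.2 kcal/mol, the reaction energy to +0.8 kcal/mol. At the saddle point O8-Si1 measures 1.91 Å (bond order 0.46) and O2-Si1 measures 1.91 Å (bond order 0.46). On the mean the two forming and breaking bonds have come 50% of their way at the saddle point; the 31 steps of its class computed alike show a median of 50%, eight of ten between 49% and 50%: this step lies at the upper edge of that span, within a point of its end. Of these steps the half with a reaction energy of +0.7 kcal/mol or under has its saddle points at a median of 49%, the other half at 50%: within a point of each other: in this class the two halves do not part; this step is of the more uphill half. Beside two other classes computed alike, from the most downhill on, each with its median reaction energy and the median of how far the bonds have come at its saddle points: a diimide reduction of an alkyne, 72 steps: -89.3 kcal/mol, 15%; a retro-Diels-Alder loss of dinitrogen from a 3,6-dihydropyridazine to a diene, 337 steps: -31.5 kcal/mol, 39%; this step's class, 31 steps: +0.7 kcal/mol, 50%. Within one point of the median of this step's class: there lie eight of ten or more of its steps, and so much a next step of the class has to allow for.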